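Five atoms stand in the ring in which the bonds change, and the labels in this reaction mark them: `C=C/[CH:8]=[N+:5](\C)[CH2-:1].C/[CH:4]=[CH:9]\CC#N>>C=C[C@@H:8]1[N:5](C)[CH2:1][C@@H:9](CC#N)[C@H:4]1C`. As drawn, from left to right, this step is a 1,3-dipolar cycloaddition of an azomethine ylide to an alkene.

On the left, C8 carries the vinyl group and is drawn with a double bond to N5. N5 carries a methyl group and the formal positive charge, and it is also bonded to C1, a methylene end with the formal negative charge. The second partner is an alkene: C4 carries a methyl group, C9 carries a cyanomethyl group, and the two are joined by a double bond. The five atoms of the ring are thus C1, N5, C8, C4 and C9.

The drawing also says which bonds must change. C8-C4 forms, joining the carbon with the vinyl group to the carbon with the methyl group. C1-C9 forms, joining the methylene end to the carbon with the cyanomethyl group. C8-N5 drops to a single bond, and C4-C9 drops to a single bond. On the right, N5 carries no formal charge, and the five atoms make a closed ring with the vinyl group on C8 and the methyl group on C4.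

What the drawing leaves open is the path between these two ends. For the energies that enter along it, unless something else is named, barriers are counted from the complex of the two partners and given in electronic energy, in the gas phase, at B3LYP-D3(BJ)/def2-SVP. The bond orders are of Wiberg's kind, in the IAO basis and the charges are IAO charges. Where on the path does the transition state lie? The transition state comes at 35% of the stretch of the path in which the bonds change.

How far have the two forming bonds changed at that place? At the transition state the two forming bonds stand, on average, at 25% of their change in bond order; under 40% counts as early and over 60% as late, so it is early; the per cent of the stretch measures something else, the place on the way. The atoms to watch are C8 and C4, then C1 and C9: once 35% of the stretch of the path in which the bonds change lies behind, the electronic energy at B3LYP-D3(BJ)/def2-SVP in the gas phase has come to 4.3 kcal/mol above the complex of the two partners; C8-C4 measures 2.45 Å (bond order 0.24), C1-C9 measures 2.39 Å (0.29).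

How high is the barrier? The calculation finds a 4.3 kcal/mol barrier in electronic energy above the complex of the two partners at B3LYP-D3(BJ)/def2-SVP in the gas phase. Right beside it stands a 5.2 kcal/mol barrier in electronic energy above the complex of the two partners at ωB97M-V/def2-TZVP//B3LYP-D3(BJ)/def2-SVP in the gas phase.

Along the path the bonds change in one stage. How do C8-C4 and C1-C9 stand near the close of the stretch in which the bonds change? Once 97% of the stretch of the path in which the bonds change lies behind, the electronic energy at B3LYP-D3(BJ)/def2-SVP in the gas phase has come to 37.2 kcal/mol below the complex of the two partners; C8-C4 measures 1.76 Å (bond order 0.86), C1-C9 measures 1.65 Å (0.93). The path goes on beyond the point at 97% of that stretch: the energy there is still 9.9 kcal/mol above the minimum at the product end of the path. The calculation gives a reaction energy that comes to -47.1 kcal/mol in electronic energy between the minima at the two ends of the path at B3LYP-D3(BJ)/def2-SVP in the gas phase. For steps of this kind the more reliable ωB97M-V/def2-TZVP puts the reaction energy about 9 kcal/mol lower than B3LYP-D3(BJ)/def2-SVP does, which would make it about -56 kcal/mol for this step.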